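`O[C:7](O)=[O:6].O[CH2:9][CH2:1][OH:8]`

Six reacting atoms, C9, C7, O6, H8, O8 and C1, make up the ring at the saddle point of this step: `O[C:7](O)=[O:6].O[CH2:9][CH2:1][OH:8]>>O[C:7](O)([OH:6])[CH2:9]O.[O:8]=[CH2:1]`. What changes in this step is this: a carbon-carbon bond forms, a hydrogen-oxygen bond forms, a carbon-carbon bond breaks, a hydrogen-oxygen bond breaks, a carbon-oxygen single bond becomes a double bond and a carbon-oxygen double bond becomes a single bond; the class of this step holds steps that start from two molecules, taken from a public data set and computed anew, that share one pattern of such changes with it. The class takes in which changing bonds share an atom and leaves out all else in a structure; in size the members go up to 10 non-hydrogen atoms. The first molecule, `[O:6]=[C:7](O)O`, is carbonic acid: its carbon C7 bears the double-bonded oxygen O6 and two hydroxyl groups. The second molecule, `O[CH2:9][CH2:1][OH:8]`, is ethylene glycol, a chain of two methylene carbons, C9 and C1, each with two hydrogens. C9 bears one hydroxyl group, and C1 bears the other, made up of O8 and H8. Between the two molecules, the new bond C9-C7 forms at the carbon of carbonic acid, and H8-O6 forms at its oxygen. Within the glycol, C9-C1 breaks, and it is the sole carbon-carbon bond of that molecule. O8-H8 breaks as well. C1-O8 rises to a double bond, and C7-O6 drops to a single bond. C1 and O8 make up formaldehyde, `C=O`. In the other product, `O[CH2:9][C:7](O)(O)[OH:6]`, C7 now bears three hydroxyl groups and the hydroxymethyl carbon C9. Both barriers count from the separated molecules, at B3LYP-D3(BJ)/def2-SVP, with geometries and harmonic frequencies of that level, as ideal gases at 298.15 K and 1 atm each; in this class two molecules meet at the saddle point. The Gibbs free energy of activation is the electronic barrier plus the changes in zero-point energy and thermal enthalpy, plus the entropy term, which is minus the temperature times the change in entropy. +9.4 kcal/mol: that is the correction of this step, whose barrier is 69.7 kcal/mol in electronic energy and 79.1 kcal/mol in free energy. Taken alone the entropy term amounts to +12.4 kcal/mol; joining two freely moving molecules into one unit at the saddle point trades translation and rotation for vibration. 109 steps counted for the class: a median correction of +10.8 kcal/mol, four in five between +9.4 kcal/mol and +12.7 kcal/mol; this step's correction lies at the lower end of that range. For a further step of the class: its electronic barrier plus 10.8 kcal/mol, margin 1.9 kcal/mol: enough in at least four of five counted steps. This step's own sum, 80.5 kcal/mol, misses the computed 79.1 kcal/mol by 1.4 kcal/mol: inside the margin. B3LYP-D3(BJ)/def2-SVP puts this step's electronic barrier too low: on the same geometries ωB97M-V/def2-TZVP gives 81.6 kcal/mol.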